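Question: for the ring closure `N/[CH:7]=[C:1](\N)O[C:4](O)=[O:9]>>N[C@@H:7]1[O:9][C@@:4]2(O)O[C@:1]21N`, what would one forecast from the structures alone for the barrier, for the lengths of the two forming bonds at the transition state and for its position on the path, and how does each guess compare with the calculation?

The forecaster thought at once of a cycloaddition within one molecule, in which the carbon-carbon double bond would add across the carbonyl group. The drawn structures say this much. In the reactant `N/[CH:7]=[C:1](\N)O[C:4](O)=[O:9]` the atoms C1 and C4 are already joined through an oxygen atom. When C4-C1 forms, a ring of three atoms closes. When C7-O9 forms, a ring of four atoms closes, made of C1, C7, O9 and C4, and the two rings share the new bond between C4 and C1. The product is `N[C@@H:7]1[O:9][C@@:4]2(O)O[C@:1]21N`. In the drawing C1-C7 drops to a single bond, and C4-O9 drops to a single bond as well.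

The forecaster reasoned that the two amino groups should make the double bond rich in electrons and that the carbonyl carbon should be electrophilic. It expected the carbon-carbon bond to run ahead of the carbon-oxygen bond for that reason. The forecaster argued that a thermal addition of this kind would be electronically disfavoured as a single event. It also held that the two small fused rings would cost a great deal of energy to build. The forecaster concluded that both points should push the barrier up and should move the transition state toward the product side. On the geometry, the forecaster reasoned that the short link through the oxygen atom would hold C4 and C1 near each other from the start, so that their new bond should be rather advanced at the saddle point. The bond between C7 and O9 was expected to be somewhat longer there.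

Now the calculation, geometry first. It locates a transition state in which the four reacting atoms form a ring, with a single imaginary frequency of 317i cm-1. The forming bonds stand at 1.49 Å for C4-C1 and 2.14 Å for C7-O9 at the transition state. For reference, the calculation gives C4-C1 at 1.46 Å at the product end of the path and C7-O9 at 1.51 Å.

How far has each bond changed? A word on the quantities used: the charges are IAO charges and the bond orders are of Wiberg's kind, in the IAO basis, at B3LYP-D3(BJ)/def2-SVP. By that count, C4-C1 has made 89% of its change in bond order at the transition state, while C7-O9 has made 35% of its change in bond order. As for the two in comparison, the bond order of C7-O9 at the transition state, 0.29, is smaller than that of C4-C1, 0.80. The motion at the saddle point can be divided between them: C7-O9 makes up 92% of the stretching of the two forming bonds in the imaginary mode. On the sequence, along the path C7-O9 lags behind C4-C1, and the path runs in one stage. For the other two bonds of the ring the calculation gives a C1-C7 bond order of 0.98 at the transition state and a C4-O9 bond order of 1.23. The charges can be followed on the ends of the open bond. The calculation gives -0.05 e on C7 at the reactant end of the path and -0.47 e on O9. At the saddle point it gives 0.15 e on C7 at the transition state and -0.64 e on O9.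

The energies need a convention: unless something else is named, an energy here is an electronic energy at ωB97M-V/def2-TZVP on geometries from B3LYP-D3(BJ)/def2-SVP in the gas phase, and a barrier is counted from the minimum at the reactant end of the path. The calculation gives a barrier of 56.6 kcal/mol in electronic energy above the minimum at the reactant end of the path at ωB97M-V/def2-TZVP//B3LYP-D3(BJ)/def2-SVP in the gas phase. For the whole step it gives a reaction energy of 44.2 kcal/mol in electronic energy between the minima at the two ends of the path at ωB97M-V/def2-TZVP//B3LYP-D3(BJ)/def2-SVP in the gas phase.

The verdicts follow, item by item. On the height of the climb, the blind forecast of 62.0 kcal/mol for the barrier in electronic energy above the minimum at the reactant end of the path at ωB97M-V/def2-TZVP//B3LYP-D3(BJ)/def2-SVP in the gas phase came out 5.4 kcal/mol too high. On the bond that closes the ring of three atoms, the blind forecast of 2.00 Å for C4-C1 at the transition state came out 0.51 Å too long. On the bond that closes the ring of four atoms, the forecast of 2.10 Å for C7-O9 came out 0.04 Å too short, which counts as a hit. On the place of the saddle point along the path, the blind forecast that the transition state would be late holds: this is a late transition state.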